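What does this step do to the cyclopropane, and how far is its barrier corrected? Start from the drawing: `O=[CH:8][C@@H:2]1C[C@@H:1]1[OH:4]>>C1[CH:1]=[CH:2]1.O=[CH:8][OH:4]`. The reactant holds one three-membered carbon ring. C2 carries a formyl group, whose carbon is C8, and its ring neighbour C1 carries a hydroxyl group, whose oxygen is O4. What changes in this step is this: a carbon-oxygen bond forms, a carbon-carbon bond breaks, a carbon-oxygen bond breaks and a carbon-carbon single bond becomes a double bond; the class of this step holds steps that start from one molecule, taken from two public data sets and computed anew, that share one pattern of such changes with it. In the steps of one class the same bonds change and the same ones share an atom; the members have at most 10 non-hydrogen atoms. The reactant is a single molecule, and the third ring carbon is a methylene group. C1 and C2 each bear one hydrogen as well, C8 bears one hydrogen and a carbonyl oxygen, and O4 bears its own hydrogen. The reacting atoms lie along one chain: O4 on C1, C1 on C2, C2 on C8. O4 and C8, the two ends of that chain, are unbonded in the reactant. The new bond O4-C8 forms between them. C2-C8 breaks, which parts the formyl carbon from the ring. O4-C1 breaks, which parts the hydroxyl oxygen from the ring. C1-C2 rises to a double bond. At the saddle point, C1, C2, C8 and O4 form a ring of four atoms. The products are two molecules: cyclopropene, new in its double bond C1-C2, and formic acid, in which C8 now bears the hydroxyl oxygen O4 beside its carbonyl oxygen and its hydrogen. Both barriers count from the minimum at the reactant end of the path, at B3LYP-D3(BJ)/def2-SVP in the gas phase, with geometries and harmonic frequencies of that level; in this class one molecule passes through the saddle point. The zero-point energy is the vibrational energy left at absolute zero; the saddle point's share less the starting point's is added to the electronic barrier. This step's barrier is 79.8 kcal/mol in electronic energy and 76.6 kcal/mol with zero-point energy: a correction of -3.2 kcal/mol. Over 325 counted steps of the class: a median correction of -3.1 kcal/mol, -4.3 kcal/mol to -2.0 kcal/mol for four in five; this step's correction lies inside that range. With only the electronic barrier of a further step in hand: take off 3.1 kcal/mol, keep 1.2 kcal/mol as margin; at least four of five counted steps lay inside. 79.8 kcal/mol less 3.1 kcal/mol leaves 76.7 kcal/mol; computed: 76.6 kcal/mol; the gap, 0.1 kcal/mol, lies inside the margin.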